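What sits at the reacting atoms? The drawn step is `COc1ccccc1[CH2:2][CH2:5][Se@:9](C)=[O:4]>>COc1ccccc1[CH:2]=[CH2:5].C[Se:9][OH:4]`. On the left, C2 carries the aryl ring with its methoxy group, and it also holds H2. Its neighbour C5 is a methylene carbon bonded to Se9. Se9 bears a methyl group and the oxygen O4. The chain from H2 to O4 runs through C2, C5 and Se9.

Which bonds must change? H2-O4 forms, H2-C2 breaks and C5-Se9 breaks. C2-C5 rises to a double bond in the alkene on the right, and Se9-O4 drops to a single bond. One molecule thus becomes two: the alkene and a selenium compound holding the methyl group, Se9, O4 and H2. As drawn, from left to right, this step is a selenoxide syn elimination.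

How high is the barrier of this step? The terms of the count come before any energy: the level is ωB97M-V/def2-TZVP//B3LYP-D3(BJ)/def2-SVP in the gas phase, the energies are given in electronic energy and a barrier is counted from the reactant at its lowest located minimum, unless something else is named. For this step the calculation finds a 25.4 kcal/mol barrier at ωB97M-V/def2-TZVP//B3LYP-D3(BJ)/def2-SVP in the gas phase, in electronic energy, above the reactant at its lowest located minimum.

Where else can the count start? The path itself begins in a minimum of its own. Taken from that end, the step shows a 24.7 kcal/mol barrier at ωB97M-V/def2-TZVP//B3LYP-D3(BJ)/def2-SVP in the gas phase, in electronic energy, above the minimum at the reactant end of the path.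

What happens if the geometries stay and the method for the energy changes? On the geometries optimised at B3LYP-D3(BJ)/def2-SVP, the saddle point's and those of the minima on both sides, the barrier in electronic energy above the reactant at its lowest located minimum in the gas phase comes to 18.1 kcal/mol at B3LYP-D3(BJ)/def2-SVP, 21.1 kcal/mol at B3LYP-D3(BJ)/6-31G(d), 24.3 kcal/mol at M06-2X/def2-TZVP, 26.5 kcal/mol at ωB97X-D/def2-TZVP and 25.4 kcal/mol at ωB97M-V/def2-TZVP. Each of these can also be set against the level of the geometries themselves. With the functional kept and the basis set changed, going from B3LYP-D3(BJ)/def2-SVP to B3LYP-D3(BJ)/6-31G(d)//B3LYP-D3(BJ)/def2-SVP, in electronic energy in the gas phase, raises the barrier, counted from the reactant at its lowest located minimum, by 3.0 kcal/mol. With a second functional and another basis set, going from B3LYP-D3(BJ)/def2-SVP to M06-2X/def2-TZVP//B3LYP-D3(BJ)/def2-SVP, in electronic energy in the gas phase, raises the barrier, counted from the reactant at its lowest located minimum, by 6.2 kcal/mol. With a third functional and that same basis set, going from B3LYP-D3(BJ)/def2-SVP to ωB97X-D/def2-TZVP//B3LYP-D3(BJ)/def2-SVP, in electronic energy in the gas phase, raises the barrier, counted from the reactant at its lowest located minimum, by 8.4 kcal/mol.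

Does a surrounding solvent move the count? Two solvents appear, each under two continuum models. For the first solvent, going from the gas phase to a conductor-like polarizable continuum model of toluene at B3LYP-D3(BJ)/def2-SVP, in electronic energy, raises the barrier, counted from the reactant at its lowest located minimum, by 1.1 kcal/mol. With its other model, going from the gas phase to the SMD (solvation model based on density) continuum model of toluene at B3LYP-D3(BJ)/def2-SVP, in electronic energy, moves the barrier, counted from the reactant at its lowest located minimum, by 0.8 kcal/mol: the two values count as about the same. For the second solvent, going from the gas phase to a conductor-like polarizable continuum model of acetonitrile at B3LYP-D3(BJ)/def2-SVP, in electronic energy, raises the barrier, counted from the reactant at its lowest located minimum, by 2.1 kcal/mol. With its other model, going from the gas phase to the SMD (solvation model based on density) continuum model of acetonitrile at B3LYP-D3(BJ)/def2-SVP, in electronic energy, raises the barrier, counted from the reactant at its lowest located minimum, by 1.6 kcal/mol.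

Where does the step lead, measured from its start? The step has a -8.2 kcal/mol reaction energy at B3LYP-D3(BJ)/def2-SVP in the gas phase, in electronic energy, between the minima at the two ends of the path. It also has a -3.9 kcal/mol reaction energy at ωB97M-V/def2-TZVP//B3LYP-D3(BJ)/def2-SVP in the gas phase, in electronic energy, between the minima at the two ends of the path.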